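`C[CH:5]=[N+:3]=[N-:9].C[C:2]#[C:6]Cc1ccccc1`

Five atoms make up the ring in which the bonds change: C5, N3 and N9 of diazoethane, `CC=[N+]=[N-]`, and C2 and C6 of an alkyne. In the benzyl member the alkyne is `CC#CCc1ccccc1`, and the step as drawn is `C[CH:5]=[N+:3]=[N-:9].C[C:2]#[C:6]Cc1ccccc1>>C[C@@H:5]1[N:3]=[N:9][C:2](C)=[C:6]1Cc1ccccc1`. C5-C6 forms and N9-C2 forms, and the product is the ring `C[C:2]1=[C:6](Cc2ccccc2)[C@H:5](C)[N:3]=[N:9]1`. In this drawn ring C5 carries a hydrogen and a methyl group, N3 and N9 are joined by a double bond, and C2 and C6 by another. The tert-butyl member starts from the alkyne `C[C:2]#[C:6]C(C)(C)C`. The one change is the group on C6, and C6 is an atom that gains a bond. C2 carries a methyl group in both members. What does the exchange do to the height of the barrier? Does it reach only the new bond at C6, or also the new bond at C2?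

Unless something else is named, an energy here is an electronic energy at ωB97M-V/def2-TZVP on geometries from B3LYP-D3(BJ)/def2-SVP in the gas phase and a barrier is counted from the complex of the two partners. For this pair, from the benzyl member to the tert-butyl member the barrier in electronic energy above the complex of the two partners at ωB97M-V/def2-TZVP//B3LYP-D3(BJ)/def2-SVP in the gas phase goes up by 1.7 kcal/mol, from 21.2 kcal/mol to 22.9 kcal/mol.

Now the two saddle points, one bond at a time. By bond order is meant the Wiberg bond order in the IAO basis, at B3LYP-D3(BJ)/def2-SVP. The exchanged group stands on C6. The bond to ask about next is C5-C6. How long is it in each member? C5-C6 at the transition state of the benzyl member, 2.27 Å, is shorter than that bond at the transition state of the tert-butyl member, 2.35 Å. The other new bond joins N9 to C2, the atom with the methyl group. What length does the calculation find for it? N9-C2 at the transition state of the tert-butyl member, 2.29 Å, is shorter than that bond at the transition state of the benzyl member, 2.33 Å. How far have the two bonds come in each member? The two members are about the same in the share of its change in bond order that C5-C6 has made and the share of its change in bond order that N9-C2 has made, all at the transition state. As for the place on the path, the transition state is early in both members.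

Where does each path end? The reaction energy in electronic energy between the minima at the two ends of the path at ωB97M-V/def2-TZVP//B3LYP-D3(BJ)/def2-SVP in the gas phase for the benzyl member, -53.8 kcal/mol, is lower than that for the tert-butyl member, -51.1 kcal/mol.

The geometry's own functional can be set beside these energies. The calculation also gives a barrier of 19.4 kcal/mol in electronic energy above the complex of the two partners at B3LYP-D3(BJ)/def2-SVP in the gas phase for the benzyl member. Next to it stands a barrier of 21.3 kcal/mol in electronic energy above the complex of the two partners at B3LYP-D3(BJ)/def2-SVP in the gas phase for the tert-butyl member.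

Does the C5-C6 distance go along with the barrier in this pair?

In this pair the lower barrier in electronic energy above the complex of the two partners at ωB97M-V/def2-TZVP//B3LYP-D3(BJ)/def2-SVP in the gas phase goes with the shorter C5-C6 distance at the transition state.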